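`C[C:5]1=[CH:3][C@H:6]2[C:9](=O)[O:8][C@@H:11]1[CH:7]=[C:1]2c1ccccc1`

A phenyl group sits on C1 and a methyl group on C5, each on a carbon right beside a reacting carbon, in the reaction as drawn: `C[C:5]1=[CH:3][C@H:6]2[C:9](=O)[O:8][C@@H:11]1[CH:7]=[C:1]2c1ccccc1>>O=[C:9]=[O:8].C[c:5]1[cH:11][cH:7][c:1](-c2ccccc2)[cH:6][cH:3]1`.

As drawn, from left to right, this step is a retro-Diels-Alder loss of carbon dioxide from the bicyclic adduct of a 2-pyrone and an alkyne.

The reactant has two bridgehead carbons, C6 and C11, each bearing one hydrogen and each with four single bonds. Three two-atom bridges join them. One runs through C3 and C5, which share a double bond. Another runs through C1 and C7, which also share a double bond. The third is a cyclic ester link: C9 carries a carbonyl oxygen and is tied to C6, and O8 stands between C9 and C11.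

The product side holds two separate molecules. One is carbon dioxide, made up of C9, its carbonyl oxygen and O8. The other is a methylbiphenyl, a benzene ring built from C1, C6, C3, C5, C11 and C7, with the methyl group and the phenyl group para to each other.

Two bonds break: C6-C9 and C11-O8. No pair of atoms that stood apart in the reactant is bonded in the products. O8-C9 rises to a double bond. C6-C1, C6-C3, C7-C11 and C11-C5, all single in the reactant, gain double-bond character. C1-C7 and C3-C5, the two drawn double bonds, end up as bonds of the benzene ring.

A reaction energy is the difference between the separate, relaxed molecules of the two sides; both levels are run on one set of geometries, from B3LYP-D3(BJ)/def2-SVP; all energies are electronic energies in the gas phase.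

From M06-2X/def2-TZVP to ωB97M-V/def2-TZVP this step's reaction energy goes from -43.7 kcal/mol to -41.2 kcal/mol, a shift of +2.5 kcal/mol.

For this class (367 counted steps), shifts run from +2.4 kcal/mol to +3.2 kcal/mol in eight cases of ten, with a median of +2.7 kcal/mol; among those counted, this step lies inside that span.

On a further step of the class, the class's rule gives its reaction energy at ωB97M-V/def2-TZVP as the one at M06-2X/def2-TZVP plus 2.7 kcal/mol, usually to within 0.5 kcal/mol, that span's farthest reach from its median; that margin is on the change of level alone.

This step by the rule: -43.7 kcal/mol plus 2.7 kcal/mol comes to -41.0 kcal/mol; at ωB97M-V/def2-TZVP the calculation gives -41.2 kcal/mol, a gap of 0.2 kcal/mol, inside the margin.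

How often such an estimate holds was counted on some computed cases of the class; for further cases it may hold less often.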